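The reaction `COC(OC)[C@H]1CC/[C:7](=[O+:3]/[O-:2])[CH2:6]C1>>COC(OC)[C@H]1CC[C:7]([O:3][OH:2])=[CH:6]C1` requires one new bond and the loss of one old one: H6-O2 forms and H6-C6 breaks. As drawn, from left to right, this step is a 1,4-shift of a hydrogen from the syn alkyl group of a carbonyl oxide to its end oxygen. The reactant is a carbonyl oxide built on a six-membered carbon ring. Its ring carbon C7 is double-bonded to O3, which bears a formal positive charge and is bonded in turn to O2, the end oxygen, with a formal negative charge. C7 carries no hydrogen. Its ring neighbour C6 is a methylene carbon, with H6 and a second hydrogen. On the ring carbon opposite C7 stands a dimethoxymethyl group, a single carbon with two methoxy groups and one hydrogen. The product is a cyclohexene with a neutral hydroperoxy group on C7, in which the chain runs from C7 through O3 and O2 to H6. C7-O3 drops to a single bond, and C6-C7 rises to a double bond within the ring. C6 now holds one hydrogen, and the formal charges on O3 and O2 are gone. The geometries come from B3LYP-D3(BJ)/def2-SVP and stay the same at both levels; the energies are electronic, in the gas phase; by reaction energy is meant the difference between the reactant and the product, each at its lowest located minimum. This step's reaction energy reads -22.4 kcal/mol at M06-2X/def2-TZVP and -20.6 kcal/mol at ωB97M-V/def2-TZVP: a shift of +1.8 kcal/mol. For this class (62 counted steps), the median shift is +1.7 kcal/mol, with eight of ten between +1.3 kcal/mol and +2.2 kcal/mol; this step, one of those counted, lies inside that span. On a further step of the class, the reaction energy at ωB97M-V/def2-TZVP is estimated as the one at M06-2X/def2-TZVP plus 1.7 kcal/mol, usually to within 0.5 kcal/mol (how far that span reaches from its median); the margin is on the shift between the two levels alone, not on how accurate either level is. Applied to this step, the rule turns -22.4 kcal/mol into -20.7 kcal/mol (plus 1.7 kcal/mol), against -20.6 kcal/mol at ωB97M-V/def2-TZVP; the difference, 0.1 kcal/mol, is inside the margin.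

How often such an estimate holds was counted on some computed cases of the class; for further cases it may hold less often.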